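`C[S:4][O:1][C@H:5](c1ccco1)[C:2]#[CH:8]`

Let us begin with what sits on the reacting atoms. C5 carries a furan ring, a hydrogen and the oxygen O1, and it is joined to the alkyne carbon C2. C8 is the terminal alkyne carbon and bears a hydrogen. S4 carries a methyl group and is bonded to O1. We put the step on the board: `C[S:4][O:1][C@H:5](c1ccco1)[C:2]#[CH:8]>>C[S@@:4]([CH:8]=[C:2]=[CH:5]c1ccco1)=[O:1]`. As drawn, from left to right, this step is a [2,3]-sigmatropic rearrangement of a propargylic sulfenate to an allenyl sulfoxide. Reading the two sides, C8-S4 forms and C5-O1 breaks, while O1 stays on S4. As drawn, C2-C5 rises to a double bond, O1-S4 rises to a double bond, and the triple bond C8-C2 drops to a double bond.

What would one expect from these structures? The forecaster reasoned that O1, S4, C8, C2 and C5 would close a ring of five atoms at a single saddle, and it concluded that the step would run in one stage with no intermediate. The forecaster argued that the furan ring would delocalise positive charge developing at C5, and it expected this to ease the rupture of C5-O1. The forecaster thought that the soft sulfur lone pair would reach C8 only once the triple bond began to move, and it expected C5-O1 to change before C8-S4. The forecaster reasoned that the new polarised sulfur-oxygen bond would make the step clearly downhill, and it concluded that such a step should have an early transition state. The forecaster argued that giving up the weak oxygen-carbon bond would ease the barrier, and it thought that furyl stabilisation at C5 would offset the extra cost of the alkyne.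

Now we walk the path, and energies are given in electronic energy at B3LYP-D3(BJ)/def2-SVP in the gas phase and a barrier is counted from the minimum at the reactant end of the path, unless something else is named. The bond orders are of Wiberg's kind, in the IAO basis. We keep our eyes on C8-S4 and C5-O1: the point at 1% of the stretch of the path in which the bonds change has an electronic energy at B3LYP-D3(BJ)/def2-SVP in the gas phase of 7.7 kcal/mol above the minimum at the reactant end of the path, with 2.96 Å for C8-S4 (bond order 0.03), 1.50 Å for C5-O1 (0.85).

Where does the transition state lie? The transition state is reached at 33% of the stretch of the path in which the bonds change. The blind forecast that the transition state would be early does not hold: early or late is judged here by the bond orders: on average the two forming and breaking bonds have come 40% of their way at the transition state (early under 40%, late over 60%), which makes it central; the place on the way, in per cent of the stretch, is a second measure.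

Do C8-S4 and C5-O1 change together or one after the other? The blind forecast that C5-O1 would change before C8-S4 along the path holds: along the path C8-S4 lags behind C5-O1. For the two bonds on the board, C5-O1 reaches half of its change at 31% of the stretch of the path in which the bonds change, and C8-S4 reaches half of its change at 51% of that stretch. The blind forecast that the path would run in one stage holds: the path has a single stage.

How high is the saddle? The calculation gives a barrier that comes to 20.2 kcal/mol in electronic energy above the minimum at the reactant end of the path at ωB97M-V/def2-TZVP//B3LYP-D3(BJ)/def2-SVP in the gas phase. The path we are walking carries a barrier that comes to 14.9 kcal/mol in electronic energy above the minimum at the reactant end of the path at B3LYP-D3(BJ)/def2-SVP in the gas phase. The blind forecast of 18.0 kcal/mol for the barrier in electronic energy above the minimum at the reactant end of the path at B3LYP-D3(BJ)/def2-SVP in the gas phase lies 3.1 kcal/mol over the calculated value.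

We look again at C8-S4 and C5-O1: the point at 98% of the stretch of the path in which the bonds change has an electronic energy at B3LYP-D3(BJ)/def2-SVP in the gas phase of 2.4 kcal/mol above the minimum at the reactant end of the path, with 1.90 Å for C8-S4 (bond order 0.74), 2.70 Å for C5-O1 (0.05). From the point at 98% of that stretch the energy has 3.4 kcal/mol yet to fall to the minimum at the product end of the path. The step has a reaction energy that comes to -1.0 kcal/mol in electronic energy between the minima at the two ends of the path at B3LYP-D3(BJ)/def2-SVP in the gas phase.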